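Notes on one fork, starting from what the two paths share. Both begin from the same pair of molecules, the diene `CC(=O)O/[CH:6]=[CH:8]/[CH:5]=[CH2:7]` and the dienophile `O=C1NC(=O)[CH:1]=[CH:4]1`. Reading the diene from its open end: C7 is a terminal methylene carbon, double-bonded to C5; C5 is joined by a single bond to C8; C8 is double-bonded to C6; and C6 carries the oxygen of the acetoxy group. The dienophile is a five-membered ring of four carbons and one nitrogen. A carbonyl group stands on each side of the nitrogen, and the remaining two ring atoms, C4 and C1, are joined by a double bond.

The whole change as drawn: `CC(=O)O/[CH:6]=[CH:8]/[CH:5]=[CH2:7].O=C1NC(=O)[CH:1]=[CH:4]1>>CC(=O)O[C@H:6]1[CH:8]=[CH:5][CH2:7][C@@H:4]2C(=O)NC(=O)[C@H:1]12`. Two bonds form, C7-C4 and C6-C1. C5-C8 rises to a double bond. C7-C5 and C8-C6 each drop to a single bond, and C4-C1 drops to a single bond. The new ring holds six atoms, C7, C5, C8, C6, C1 and C4. It shares the edge C4-C1 with the five-membered ring, and the acetoxy group stays on C6.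

All of that holds for both paths, with the same two new bonds on each. The fork is a matter of name: exo and endo. On the exo path, the rest of the ring that holds C4 and C1 points away from the diene's two inner carbons, C5 and C8. On the endo path, it points towards them. Each path has its own product: exo gives `CC(=O)O[C@H:6]1[CH:8]=[CH:5][CH2:7][C@@H:4]2C(=O)NC(=O)[C@H:1]12` and endo gives `CC(=O)O[C@@H:6]1[CH:8]=[CH:5][CH2:7][C@@H:4]2C(=O)NC(=O)[C@H:1]12`. Compare the two strings mark by mark. With the atoms written in the same order, C4 and C1 carry the same marks, and the mark on C6 is turned over. So these are two stereoisomers with one set of connections.

One convention for later: bond orders are Wiberg bond orders in the IAO basis, at B3LYP-D3(BJ)/def2-SVP. Now the open questions. What barrier does each path have? Where on the path does each transition state stand? How far have C7-C4 and C6-C1 come there, and does the pair keep the same balance on both paths? What reaction energy goes with each product?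

At the transition state of either path, the reacting atoms C7, C5, C8, C6, C1 and C4 form a ring of six atoms. For the energies of these two structures, the setting, unless another is named: electronic energy, ωB97M-V/def2-TZVP//B3LYP-D3(BJ)/def2-SVP, the gas phase, with a barrier measured from the separated molecules. On the barriers, going from the exo path to the endo path lowers the barrier in electronic energy above the separated molecules at ωB97M-V/def2-TZVP//B3LYP-D3(BJ)/def2-SVP in the gas phase by 3.8 kcal/mol, from 12.6 kcal/mol to 8.8 kcal/mol. For the fork as a whole, the endo path is favoured over the exo path, of the paths computed.

Next, the transition states themselves. Where do they stand along their paths? In the calculation, the transition state is early in both paths. And the progress of the new bonds? The two paths are about the same in the mean share of their change in bond order that the two forming bonds have made, the share of its change in bond order that C7-C4 has made and the share of its change in bond order that C6-C1 has made, all at the transition state. Does anything in the bond changes set the two structures apart? The synchronicity at the endo transition state, 0.79, is smaller than that at the exo transition state, 0.86.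

Past the transition states lie the two products, and the energy of the whole step comes next. The reaction energy in electronic energy between the separate, relaxed molecules of the two sides at ωB97M-V/def2-TZVP//B3LYP-D3(BJ)/def2-SVP in the gas phase on the endo path, -49.8 kcal/mol, is lower than that on the exo path, -47.7 kcal/mol. One last pair of barriers belongs in these notes, from the calculations that supplied the geometries. The barrier in electronic energy above the separated molecules at B3LYP-D3(BJ)/def2-SVP in the gas phase on the endo path, 1.2 kcal/mol, is lower than that on the exo path, 5.2 kcal/mol.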